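A: Here is our molecule: `c1([C@H](Oc2cc3c(cc2)CCN(C3)/C(N)=N/[H])C(OCC)=O)ccc([O:2][CH:8]2[CH2:5][CH2:3][N:9]([CH2:6][CH2:1]2)/[C:7](=[N:4]/[H])CC)cc1`.
The source of energies and coordinates is a neural network potential, OrbMol v2.
B: Begin at one end, with an amidine whose carbon sits on the nitrogen of a six-membered ring. That ring is fused to a benzene ring.
A: From this benzene ring an oxygen leads to a stereocentre, which bears an ethyl ester and a second benzene ring.
B: The far side of that second benzene ring carries O2, and O2 leads on to C8.
A: C8 belongs to the six-membered ring C1-C6-N9-C3-C5-C8, where C1 and C5 flank C8, while C6 and C3 flank N9.
What happens here is a piperidine ring moving out of its chair.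
B: Across the ring from O2, N9 holds C7, which bears an ethyl group and N4, and N4 carries a hydrogen.
A: The drawing leaves the shape open. Which chair is the start, and where does the ring go?
B: The chair is the one in which O2 on C8 is equatorial. The ring sets out as a chair and finishes as a twist-boat.
The other chair lies beyond this step and was not calculated.
A: Does the group on N9 stay put?
B: The group joined through N9-C7 turns as well.
A: How far from flat is N9 on the way?
B: The departure from flat about N9-C7 is about 5° at the top of the barrier.
A: And how deeply is the ring folded?
B: The total pucker of the ring reads 0.61 Å at the top of the barrier, against 0.56 Å in the chair and 0.78 Å in the twist-boat.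
A: What does the climb cost?
B: Values are gas-phase electronic energy, measured from the starting form.
The ring crosses a 7.8 kcal/mol barrier.
The path was followed from a single starting conformer.
A: Where does it land?
B: The second minimum sits 4.8 kcal/mol above the first. From there the twist-boat needs 3.0 kcal/mol for the reverse step.
The potential approximates ωB97M-V/def2-TZVPD.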